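What do the drawn structures show? In `[O+:9]([O-:5])=[CH2:3]` the methylene carbon C3 is doubly bonded to O9, which carries a formal positive charge, and O9 is bonded to O5, which carries a formal negative charge. In `CCO[CH:8]=[O:4]` the carbon C8 bears one hydrogen, the doubly bonded oxygen O4 and an ethoxy group.

Which bonds have to change? C3-O4 forms and O5-C8 forms. C3-O9 drops to a single bond and O4-C8 drops to a single bond. The result is `CCO[C@@H:8]1[O:5][O:9][CH2:3][O:4]1`, a ring of five atoms with three oxygens, and the ethoxy group stays on C8.

How high would one place the barrier from the structures alone? The forecaster reasoned that the ethoxy group feeds electron density into the carbonyl group and should make C8 a weaker electrophile than an aldehyde carbon. It reasoned that this donation would have to be partly given up while C8 turns tetrahedral. The forecaster judged the carbonyl oxide to be a very reactive dipole, so a real but low barrier was expected.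

And the reaction energy? The forecaster argued that two new single bonds and the consumption of a high-energy dipole should release much energy. It thought that the lost ester stabilisation and the lone-pair repulsions in the ring would take some of that back.

A convention comes before any energy: unless something else is named, an energy here is an electronic energy at ωB97M-V/def2-TZVP on geometries from B3LYP-D3(BJ)/def2-SVP in the gas phase, and a barrier is counted from the separated molecules.

What does the saddle point cost? For the ring of five reacting atoms the calculation finds a barrier in electronic energy above the separated molecules at ωB97M-V/def2-TZVP//B3LYP-D3(BJ)/def2-SVP in the gas phase that comes to -5.3 kcal/mol. The blind forecast of 9.0 kcal/mol for the barrier in electronic energy above the separated molecules at ωB97M-V/def2-TZVP//B3LYP-D3(BJ)/def2-SVP in the gas phase lies 14.3 kcal/mol over the calculated value.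

What do other levels make of the same geometries? Side by side, the barrier in electronic energy above the separated molecules in the gas phase, always with the saddle point and the minima on both sides as optimised at B3LYP-D3(BJ)/def2-SVP, comes to -6.1 kcal/mol at B3LYP-D3(BJ)/def2-SVP, -3.0 kcal/mol at B3LYP-D3(BJ)/def2-TZVP, -4.5 kcal/mol at M06-2X/def2-TZVP, -1.9 kcal/mol at ωB97X-D/def2-TZVP and -5.3 kcal/mol at ωB97M-V/def2-TZVP. Against the geometry's own level, going from B3LYP-D3(BJ)/def2-SVP to B3LYP-D3(BJ)/def2-TZVP//B3LYP-D3(BJ)/def2-SVP, in electronic energy in the gas phase, raises the barrier, counted from the separated molecules, by 3.1 kcal/mol. Likewise, going from B3LYP-D3(BJ)/def2-SVP to M06-2X/def2-TZVP//B3LYP-D3(BJ)/def2-SVP, in electronic energy in the gas phase, raises the barrier, counted from the separated molecules, by 1.6 kcal/mol. Finally, going from B3LYP-D3(BJ)/def2-SVP to ωB97X-D/def2-TZVP//B3LYP-D3(BJ)/def2-SVP, in electronic energy in the gas phase, raises the barrier, counted from the separated molecules, by 4.2 kcal/mol.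

Where does the product lie? The ring closure has a reaction energy in electronic energy between the separate, relaxed molecules of the two sides at ωB97M-V/def2-TZVP//B3LYP-D3(BJ)/def2-SVP in the gas phase that comes to -45.9 kcal/mol. On this quantity, the blind forecast of -40.0 kcal/mol for the reaction energy in electronic energy between the separate, relaxed molecules of the two sides at ωB97M-V/def2-TZVP//B3LYP-D3(BJ)/def2-SVP in the gas phase lies 5.9 kcal/mol over the calculated value.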